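Which bonds have to be made and broken in `COC[C:4]#[N+:3][CH-:8]/[C:6](C)=[N:7]/C>>COC[c:4]1[n:7](C)[c:6](C)[cH:8][n:3]1`?

One bond has to be made, C4-N7, and every atom keeps the partners it already has. The step drawn here, read from left to right, is a ring closure of a C-imidoyl nitrile ylide to an imidazole. On the left stands an open chain with two opposite formal charges: N3 carries the plus and C8 the minus. C4 holds a methoxymethyl group and is triple-bonded to N3, and N3 is joined to C8, which carries one hydrogen. C8 is joined to C6, and C6 holds a methyl group and a double bond to N7, which holds a methyl group of its own. On the right stands a neutral molecule with a ring of five atoms. That ring runs through C4, N7, C6, C8 and N3. As drawn, C6-N7 drops to a single bond, C8-C6 rises to a double bond, and the triple bond C4-N3 becomes a double bond. On the right, N3 has C4 and C8 as its two neighbours and carries no substituent, while N7 has three partners: its methyl group, C4 and C6.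

Both levels are run on one set of geometries, from B3LYP-D3(BJ)/def2-SVP; all energies are electronic energies in the gas phase; a reaction energy is the difference between the reactant and the product, each at its lowest located minimum. At B3LYP-D3(BJ)/def2-SVP this step's reaction energy is -60.9 kcal/mol; at B3LYP-D3(BJ)/def2-TZVP it is -57.5 kcal/mol; the shift is +3.4 kcal/mol. In this class, with 43 steps counted, the median shift is +3.0 kcal/mol, with eight of ten between +2.6 kcal/mol and +3.6 kcal/mol; among those counted, this step lies inside that span. On a further step of the class, the class's rule gives that step's reaction energy at B3LYP-D3(BJ)/def2-TZVP as the one at B3LYP-D3(BJ)/def2-SVP plus 3.0 kcal/mol, allowing 0.6 kcal/mol (how far that span reaches from its median); that margin is on the change of level alone. This step by the rule: -60.9 kcal/mol plus 3.0 kcal/mol comes to -57.9 kcal/mol, where B3LYP-D3(BJ)/def2-TZVP gives -57.5 kcal/mol; the difference, 0.4 kcal/mol, is inside the margin. This step's reaction energy is better taken from ωB97M-V/def2-TZVP, which on the same geometries gives -66.9 kcal/mol.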